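The cyclopropyl member: `C1CC1/[CH:5]=[S+:1]/[O-:4].C[C:6]#[C:8]c1ccoc1>>C[C:6]1=[C:8](c2ccoc2)[O:4][S:1][C@@H:5]1C1CC1`

The methyl member: `C/[CH:5]=[S+:1]/[O-:4].C[C:6]#[C:8]c1ccoc1>>C[C@H:5]1[S:1][O:4][C:8](c2ccoc2)=[C:6]1C`

As drawn, from left to right, either reaction is a 1,3-dipolar cycloaddition of a sulfine (a thiocarbonyl oxide) to an alkyne.

One swap separates them: the group on C5 is a cyclopropyl ring in the cyclopropyl member and a methyl group in the methyl member. C5 is a reacting atom, so the changed group sits directly on an atom that takes on a new bond. In each member the sulfine has C5, bearing that group and one hydrogen, double-bonded to S1; S1 carries the formal positive charge and is singly bonded to O4, which carries the formal negative charge. The alkyne partner is the same molecule in both members: a C6-C8 triple bond with a methyl group on C6 and, on C8, a furan ring joined through a carbon that is not next to the ring oxygen. Two bonds form, C5-C6 and O4-C8. No bond breaks outright. C5-S1 drops to a single bond, C6-C8 drops to a double bond, and O4-S1 is drawn single on both sides. The products are neutral five-membered rings of C5, C6, C8, O4 and S1, with C5 a stereocentre carrying the changed group and a hydrogen, C6 its methyl group and C8 the furan ring.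

No lower barrier is named where the two lie within 1.0 kcal/mol; no structure is optimised anew for either level: the geometries are those of B3LYP-D3(BJ)/def2-SVP; electronic energy and the gas phase hold for every barrier here; the zero of both barriers is the separated molecules.

The cyclopropyl member comes to a barrier of 14.0 kcal/mol at B3LYP-D3(BJ)/def2-SVP, the methyl member to one of 12.8 kcal/mol; the methyl member's is the lower by 1.2 kcal/mol.

At ωB97M-V/def2-TZVP, the cyclopropyl member has a barrier of 24.0 kcal/mol and the methyl member one of 23.3 kcal/mol: 0.7 kcal/mol apart, and so too close to call.

The cyclopropyl member's barrier moves by +10.0 kcal/mol from B3LYP-D3(BJ)/def2-SVP to ωB97M-V/def2-TZVP, the methyl member's by +10.5 kcal/mol; the gap, the methyl member's barrier less the cyclopropyl member's, goes from -1.2 kcal/mol to -0.7 kcal/mol: a move of 0.5 kcal/mol.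

With 562 pairs of 457 reactions of this class counted, 10.3 kcal/mol is the median size of a barrier's move and 0.5 kcal/mol that of a gap's; eight of ten gaps move by 1.1 kcal/mol or less; 276 of the pairs have a gap that is called at B3LYP-D3(BJ)/def2-SVP: at ωB97M-V/def2-TZVP the order is kept in 214 of these, turned round in none and too close to call in 62; this pair is one of those counted.

Where a further pair of the class comes in, the gap at B3LYP-D3(BJ)/def2-SVP carries over to ωB97M-V/def2-TZVP as it is, within 1.1 kcal/mol in eight cases of ten; a single barrier is another matter: its median move, 10.3 kcal/mol, is at least twice the gap's, 0.5 kcal/mol; none of these numbers says how accurate either level is.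

This pair's gap moves by 0.5 kcal/mol, within the 1.1 kcal/mol that eight of ten keep; the pair's order, called at B3LYP-D3(BJ)/def2-SVP, comes too close to call at ωB97M-V/def2-TZVP.

How often such an estimate holds was counted on some computed cases of the class; for further cases it may hold less often.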